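The bonds to be broken and made are read from the labels of the drawn reaction: `N#C[C:7]1=[C:9](c2ccc(Br)cc2)[C@@H:6]2O[C@H:8]1[CH:2]=[CH:5]2>>N#C[C:7]#[C:9]c1ccc(Br)cc1.o1[cH:6][cH:5][cH:2][cH:8]1`. As drawn, from left to right, this step is a retro-Diels-Alder loss of an alkyne from a 7-oxanorbornadiene to a furan. The reactant is a bicycle with C6 and C8 as its two bridgeheads, and three bridges join these atoms. The first bridge is a single oxygen atom. The second is the doubly bonded pair C5 and C2, with C5 attached to C6 and C2 attached to C8. The third is the doubly bonded pair C9 and C7, with C9 attached to C6 and C7 attached to C8. The six carbon atoms make up a six-membered ring, which the oxygen spans, and the oxygen forms a five-membered ring with each two-carbon bridge. Each bridgehead carries one hydrogen, as do C5 and C2. C7 bears the cyano group, C9 bears the para-bromophenyl group, and neither of these two atoms carries a hydrogen. Two bonds break, C6-C9 and C8-C7, and these are the links of the substituted bridge to the bridgeheads. No bond forms between atoms that were apart, and one molecule gives two. The remaining changes are changes of bond order: C6-C5 and C2-C8 each rise to a double bond, C5-C2 drops to a single bond, and C7-C9 rises to a triple bond. The oxygen keeps both of its bonds to carbon. The newly aromatic ring is the five-membered furan ring of oxygen, C6, C5, C2 and C8, with one hydrogen on each carbon. The substituted bridge departs as the alkyne, with the cyano group on C7 and the para-bromophenyl group on C9. Geometries from B3LYP-D3(BJ)/def2-SVP; on them electronic energies in the gas phase, barriers from the reactant at its lowest located minimum. 33.0 kcal/mol at B3LYP-D3(BJ)/def2-SVP, 31.7 kcal/mol at B3LYP-D3(BJ)/def2-TZVP: this step's barrier moves by -1.3 kcal/mol between the two. The 153 steps of its class computed alike show -1.6 kcal/mol in the median for that change, eight of ten between -2.4 kcal/mol and -1.2 kcal/mol: this step lies inside that span. In eight of ten or more of these steps the class's median, added to the barrier at B3LYP-D3(BJ)/def2-SVP, gave the barrier at B3LYP-D3(BJ)/def2-TZVP to within 0.8 kcal/mol: on a next step of the class computed alike allow for that much. On this step itself 33.0 kcal/mol with the median added gives 31.4 kcal/mol, 0.3 kcal/mol from the 31.7 kcal/mol at B3LYP-D3(BJ)/def2-TZVP: within that allowance. On the same geometries the more reliable ωB97M-V/def2-TZVP gives this step a barrier of 39.8 kcal/mol.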